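Student: How high is the barrier of this step, when one saddle point can be quoted as so many different numbers?

Tutor: Start with the drawing: `CC(=O)/[CH:3]=[N+:1](/C)[O-:8].C[C:9](C)=[CH:4]C(F)F>>CC(=O)[C@@H:3]1[N:1](C)[O:8][C@@H:4](C(F)F)[C:9]1(C)C`. C3 carries an acetyl group and a hydrogen, and it is doubly bonded to N1, which bears a methyl group and O8. In the other molecule, C9 carries two methyl groups, and C4 carries a difluoromethyl group and a hydrogen. Two bonds form, C3-C9 and O8-C4, and C3-N1 and C9-C4 each drop to a single bond. The product holds a five-membered ring of C3, N1, O8, C4 and C9.

As drawn, from left to right, this step is a 1,3-dipolar cycloaddition of a nitrone to an alkene.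

The forecaster reasoned that the acetyl group on C3 would pull electron density out of the dipole and that the two methyl groups on C9 would push density into the alkene. It judged that the difluoromethyl group on C4 would pull the other way only modestly and that the electronic match would be moderate. It expected the two methyl groups on C9 to press against the acetyl group at the forming C3-C9 bond. The forecaster concluded that the barrier would stand somewhat above that of an unhindered addition. The forecaster reasoned that two pi bonds would become two sigma bonds and that the ring closure would make the step strongly downhill. It expected the new quaternary carbon at C9 to take some of that back through eclipsing.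

The transition state here is the endo one, with the acetyl carbonyl group s-trans to the C3-N1 double bond, and its reacting atoms form a ring of five. Unless something else is named, an energy here is an electronic energy at ωB97M-V/def2-TZVP on geometries from B3LYP-D3(BJ)/def2-SVP in the gas phase and a barrier is counted from the separated molecules. For this saddle point the calculation arrives at a barrier that comes to 16.5 kcal/mol in electronic energy above the separated molecules at ωB97M-V/def2-TZVP//B3LYP-D3(BJ)/def2-SVP in the gas phase. The blind forecast of 19.0 kcal/mol for the barrier in electronic energy above the separated molecules at ωB97M-V/def2-TZVP//B3LYP-D3(BJ)/def2-SVP in the gas phase was 2.5 kcal/mol too high.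

Now walk through the kinds of energy. Zero-point energy comes next, with a barrier that comes to 18.0 kcal/mol in electronic energy with zero-point energy above the separated molecules at ωB97M-V/def2-TZVP//B3LYP-D3(BJ)/def2-SVP in the gas phase. Enthalpy brings a barrier that comes to 17.2 kcal/mol in enthalpy above the separated molecules at ωB97M-V/def2-TZVP//B3LYP-D3(BJ)/def2-SVP in the gas phase. The harmonic treatment of free energy yields a barrier that comes to 32.6 kcal/mol in free energy (harmonic, 1 atm) above the separated molecules at ωB97M-V/def2-TZVP//B3LYP-D3(BJ)/def2-SVP in the gas phase. Treating the low modes after Grimme yields a barrier that comes to 32.7 kcal/mol in free energy (low modes after Grimme, 1 atm) above the separated molecules at ωB97M-V/def2-TZVP//B3LYP-D3(BJ)/def2-SVP in the gas phase.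

A standard state says at what reference each molecule is counted: for dissolved molecules that reference is a fixed concentration, whereas for a gas it is a fixed pressure. On that footing the harmonic treatment gives a barrier that comes to 30.7 kcal/mol in free energy (harmonic, 1 M) above the separated molecules at ωB97M-V/def2-TZVP//B3LYP-D3(BJ)/def2-SVP in the gas phase. The Grimme treatment of the low modes gives a barrier that comes to 30.8 kcal/mol in free energy (low modes after Grimme, 1 M) above the separated molecules at ωB97M-V/def2-TZVP//B3LYP-D3(BJ)/def2-SVP in the gas phase.

Last, look at where the step leads. The path shows a -19.9 kcal/mol reaction energy in electronic energy between the minima at the two ends of the path at ωB97M-V/def2-TZVP//B3LYP-D3(BJ)/def2-SVP in the gas phase. It also shows a -11.5 kcal/mol reaction energy in electronic energy between the minima at the two ends of the path at B3LYP-D3(BJ)/def2-SVP in the gas phase. The step shows a -31.9 kcal/mol reaction energy in electronic energy between the separate, relaxed molecules of the two sides at ωB97M-V/def2-TZVP//B3LYP-D3(BJ)/def2-SVP in the gas phase. The blind forecast of -27.0 kcal/mol for the reaction energy in electronic energy between the separate, relaxed molecules of the two sides at ωB97M-V/def2-TZVP//B3LYP-D3(BJ)/def2-SVP in the gas phase was 4.9 kcal/mol too high.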